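Two molecules, and I read them as drawn. I take `C/[N+:3]([O-:4])=[CH:6]/c1ccccc1F`. N3 carries a methyl group and O4. C6 is double-bonded to N3 and carries an ortho-fluorophenyl ring and one hydrogen. That is a nitrone. Now `c1coc([C:8]#[CH:5])c1`. C8 and C5 share a triple bond. C8 carries a furyl ring, and C5 carries one hydrogen. The triple bond has one substituted end and one unsubstituted end.

O4 and C6 must each bond to one end of that triple bond. I see two ways to join them.

One way: `C/[N+:3]([O-:4])=[CH:6]/c1ccccc1F.c1coc([C:8]#[CH:5])c1>>C[N:3]1[O:4][C:8](c2ccco2)=[CH:5][C@@H:6]1c1ccccc1F`. This is the substituted carbon at oxygen path. C6-C5 forms and O4-C8 forms, giving `CN1OC(c2ccco2)=C[C@@H]1c1ccccc1F`.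

The other way: `C/[N+:3]([O-:4])=[CH:6]/c1ccccc1F.c1coc([C:8]#[CH:5])c1>>C[N:3]1[O:4][CH:5]=[C:8](c2ccco2)[C@H:6]1c1ccccc1F`. This is the substituted carbon at carbon path. C6-C8 forms and O4-C5 forms, giving `CN1OC=C(c2ccco2)[C@H]1c1ccccc1F`.

On both paths, C6-N3 drops to a single bond and C5-C8 drops to a double bond. Each product holds a ring of five atoms.

Which way should it go, from the structures alone? The forecaster reasoned that the furyl ring would make the alkyne neutral to electron-rich. The forecaster reasoned that the triple bond would then have its larger frontier coefficient on C5. The forecaster thought that the nitrone's larger coefficient would sit on C6. The forecaster reasoned that matching these coefficients would join C6 to C5 and leave O4 for C8. The forecaster also argued that the furyl ring on the rival path would have to approach C6 right beside the aryl group. The forecaster thought that the furyl ring would meet nothing beside O4. The forecaster expected that the substituted carbon at oxygen path would have the lower barrier. The forecaster reasoned that the alkyne would be only mildly polarized. The forecaster judged that this should set the size of the gap.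

What follows is electronic energy at ωB97M-V/def2-TZVP on geometries from B3LYP-D3(BJ)/def2-SVP in the gas phase, with each barrier counted from the separated molecules, wherever nothing else is named. On the direction, the blind forecast that the substituted carbon at oxygen path would have the lower barrier does not hold: the barrier in electronic energy above the separated molecules at ωB97M-V/def2-TZVP//B3LYP-D3(BJ)/def2-SVP in the gas phase on the substituted carbon at carbon path, 12.8 kcal/mol, is lower than that on the substituted carbon at oxygen path, 14.9 kcal/mol. The blind forecast of 2.5 kcal/mol for the gap by which the substituted carbon at oxygen path would lie below the other, both barriers taken in electronic energy above the separated molecules at ωB97M-V/def2-TZVP//B3LYP-D3(BJ)/def2-SVP in the gas phase, came out 4.6 kcal/mol too large.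

I fix the two saddle points against each other. Between them, the barrier in electronic energy above the separated molecules at ωB97M-V/def2-TZVP//B3LYP-D3(BJ)/def2-SVP in the gas phase of the substituted carbon at carbon path lies 2.1 kcal/mol below that of the substituted carbon at oxygen path. The substituted carbon at carbon path is favoured over the substituted carbon at oxygen path, of the paths computed.

What sets the two transition states apart? I need bond orders and charges. The bond orders are of Wiberg's kind, in the IAO basis and the charges are IAO charges, at B3LYP-D3(BJ)/def2-SVP. The transition state is early in both paths. The two paths are about the same in the mean share of their change in bond order that the two forming bonds have made and the charge on C6, all at the transition state.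

I turn to what differs. Next, the synchronicity. The synchronicity at the transition state of the substituted carbon at oxygen path, 0.82, is smaller than that at the transition state of the substituted carbon at carbon path, 0.92.

Now the oxygen. The charge on O4 at the transition state of the substituted carbon at oxygen path, -0.43 e, is more negative than that at the transition state of the substituted carbon at carbon path, -0.40 e.

The alkyne carbons come next. I read -0.24 e on C5 at the transition state of the substituted carbon at oxygen path and 0.00 e on C8. On the other side I read -0.12 e on C8 at the transition state of the substituted carbon at carbon path and -0.14 e on C5.

I look at the products now. The reaction energy in electronic energy between the separate, relaxed molecules of the two sides at ωB97M-V/def2-TZVP//B3LYP-D3(BJ)/def2-SVP in the gas phase on the substituted carbon at oxygen path, -49.4 kcal/mol, and that on the substituted carbon at carbon path, -49.6 kcal/mol, are about the same.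

One more check on the barriers. The barrier in electronic energy above the separated molecules at B3LYP-D3(BJ)/def2-SVP in the gas phase on the substituted carbon at oxygen path, 10.8 kcal/mol, is higher than that on the substituted carbon at carbon path, 8.2 kcal/mol.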